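`CC(=O)O[C@H:2]([c:4]1ccccc1)C(=O)Oc1ccc2c(c1)cc(C(c1cc3c(cccc3)[nH]1)=O)[nH]2.c12ccccc1C(=O)[N:8](C2=O)[O:9]`

The question asks how high the barrier of the following step is and how long the two bonds at H2 are at its transition state. The drawn reaction is `CC(=O)O[C@H:2]([c:4]1ccccc1)C(=O)Oc1ccc2c(c1)cc(C(c1cc3c(cccc3)[nH]1)=O)[nH]2.c12ccccc1C(=O)[N:8](C2=O)[O:9]>>[C:2]([c:4]1ccccc1)(OC(=O)C)C(=O)Oc1ccc2[nH]c(C(=O)c3cc4c(cccc4)[nH]3)cc2c1.O=C1c2ccccc2C([N:8]1[OH:9])=O`. On the left, C2 of the substrate bears H2, an acetoxy oxygen, an ester carbon and the phenyl ring through C4, while O9 of the phthalimide oxyl is a radical oxygen on N8. On the right, the former H2 sits on O9 and C2 is a carbon radical. C2-H2 breaks and H2-O9 forms. As drawn, the step is a hydrogen atom transfer to the phthalimide N-oxyl radical.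

The forecaster saw the structures, the changing bonds, the method and the questions, and no number. It reasoned that C2 was an especially activated position, benzylic through the phenyl ring. The ring should supply the main radical stabilisation, and the ester carbonyl and the acetoxy oxygen should add a further effect. C2-H2 should therefore be weaker than an ordinary benzylic bond. The forecaster thought the abstracting oxygen electrophilic, and it judged that the carbonyl and acetoxy groups would limit polar assistance at C2. The forecaster reasoned from comparable abstractions by this radical at benzylic positions. Loss of zero-point energy should lower the barrier and a tighter transition state should raise the free energy slightly, so the two effects should nearly cancel. The forecaster expected a transition state close to central, and it reasoned that C2-H2 would be the longer of the two bonds there.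

Now the calculation. The energies and coordinates stem from OrbMol v2, a neural network potential. The potential was fitted to ωB97M-V with def2-TZVPD. Every electronic energy holds a correction from a small network taught on like steps at the potential's target DFT level. Gas-phase free energy (1 atm, 298 K, low modes after Grimme) is meant, measured from the complex of both partners.

The height of the step is the first answer. The step has a 24.6 kcal/mol barrier. The blind guess of 13.0 kcal/mol for the barrier turned out 11.6 kcal/mol too low. For the step as a whole, the balance is a 3.1 kcal/mol reaction energy between the minima at either end, with the products still together as one complex. Only one starting arrangement and conformer of the partners was followed.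

Now the geometry. The neighbouring bond to the phenyl ring has a C2-C4 length of 1.51 Å at the reactant end of the path, C2-C4 measuring 1.48 Å in the transition structure and C2-C4 measuring 1.42 Å at the product end. On the oxyl side, the bond to nitrogen has an N8-O9 length of 1.25 Å at the path's start, N8-O9 measuring 1.32 Å in the transition structure and N8-O9 measuring 1.37 Å at the product end of the path.

The bond that forms comes next, with H2-O9 measuring 0.98 Å at the path's product end and H2-O9 measuring 1.21 Å in the transition structure. The forecast of 1.23 Å for H2-O9 ended up 0.02 Å too long. The bond that breaks remains, with C2-H2 at 1.09 Å at the reactant end of the path and C2-H2 measuring 1.35 Å in the transition state. The guess of 1.29 Å for C2-H2 turned out 0.06 Å too short. A hydrogen bond that is not drawn joins the former H2 to a carbonyl oxygen (three bonds from C2) at the end. Thermal terms stem from the potential without the correction.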